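Start with the drawing and the groups on the atoms that will react. One molecule is `C[N-:6][N+:8]#[C:7]C(F)(F)F`, a chain of three atoms: N6 carries a methyl group and the formal negative charge, N8 stands in the middle with the formal positive charge, and C7 carries a trifluoromethyl group. Its partner is the alkene `CC(C)/[CH:9]=[CH:4]\C`: C9 carries an isopropyl group, C4 carries a methyl group, and the two groups are drawn cis across the double bond.

The practical question is which end of the chain bonds to which end of the alkene. Path 2 is `C[N-:6][N+:8]#[C:7]C(F)(F)F.CC(C)/[CH:9]=[CH:4]\C>>CC(C)[C@H:9]1[C:7](C(F)(F)F)=[N:8][N:6](C)[C@H:4]1C`: C7-C9 and N6-C4 form. The isopropyl-bearing C9 ends up bonded to C7 with its trifluoromethyl group, and the methyl-bearing C4 ends up bonded to N6. Path 1 is `C[N-:6][N+:8]#[C:7]C(F)(F)F.CC(C)/[CH:9]=[CH:4]\C>>CC(C)[C@@H:9]1[N:6](C)[N:8]=[C:7](C(F)(F)F)[C@@H:4]1C`: C7-C4 and N6-C9 form, with the alkene turned the other way round. Either way two new bonds form, and the product holds a five-membered ring of three carbons and two nitrogens. C9-C4 drops to a single bond on both paths, and C7-N8 is drawn triple in the starting chain and double in the product.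

The forecaster reasoned that the isopropyl and methyl groups would make the alkene ends nearly alike in electronic terms. The forecaster judged that the choice would fall to the room around the groups. The forecaster thought that the trifluoromethyl group on C7 would take up much space and that the bond at C7 would form earlier and tighter than the one at N6. The forecaster reasoned that the small methyl group on N6 would matter less. The forecaster argued that path 1 would keep the isopropyl and trifluoromethyl groups apart and that path 2 would bring them together at the earlier bond. The cis geometry should stop the two alkyl groups from rotating out of each other's way. The forecaster expected that path 1 would have the lower barrier.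

The setting, unless another is named: electronic energy, ωB97M-V/def2-TZVP//B3LYP-D3(BJ)/def2-SVP, the gas phase, with a barrier measured from the separated molecules. The blind forecast that path 1 would have the lower barrier does not hold: the barrier in electronic energy above the separated molecules at ωB97M-V/def2-TZVP//B3LYP-D3(BJ)/def2-SVP in the gas phase on path 1, 8.1 kcal/mol, and that on path 2, 9.0 kcal/mol, are about the same.

Now to the two transition states. On both paths the reacting atoms form a ring of five atoms there. How far the new bonds have come is the next question. The bond orders are of Wiberg's kind, in the IAO basis, at B3LYP-D3(BJ)/def2-SVP.

On path 2 the calculation finds lengths of 2.44 Å for C7-C9 and 2.36 Å for N6-C4 at the transition state of path 2. By these lengths, the guess that the bond at C7 would be tighter than the one at N6 does not hold on this path. C7-C9 stands at 24% of its change in bond order, and N6-C4 stands at 22% of its change in bond order. At the transition state of path 2, C7-C9 and N6-C4 are about equally far along.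

Turning to path 1, the optimised structure has lengths of 2.33 Å for C7-C4 and 2.51 Å for N6-C9 at the transition state of path 1. C7-C4 stands at 25% of its change in bond order, and N6-C9 stands at 19% of its change in bond order. Across the pair, the transition state is early in both paths.

Set side by side, the barrier in electronic energy above the separated molecules at ωB97M-V/def2-TZVP//B3LYP-D3(BJ)/def2-SVP in the gas phase of path 2 and that of path 1 lie 0.9 kcal/mol apart, which counts as about the same. Path 1 and path 2 lie too close to name a winner.

On the product side, the reaction energy in electronic energy between the separate, relaxed molecules of the two sides at ωB97M-V/def2-TZVP//B3LYP-D3(BJ)/def2-SVP in the gas phase on path 2, -74.9 kcal/mol, is lower than that on path 1, -72.6 kcal/mol. Last, the calculation offers a second pair of barriers: the barrier in electronic energy above the separated molecules at B3LYP-D3(BJ)/def2-SVP in the gas phase on path 1, 2.3 kcal/mol, and that on path 2, 3.0 kcal/mol, are about the same.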